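The place to begin is the reaction as drawn, `c1coc(C/[C:9](=[O+:5]/[O-:1])[CH2:4]c2ccco2)c1>>c1coc(C/[C:9]([O:5][OH:1])=[CH:4]\c2ccco2)c1`. The forecaster thought that O1 would already lie close to H4, with the geometry well set up for the transfer.

The step drawn here, read from left to right, is a 1,4-shift of a hydrogen from the syn alkyl group of a carbonyl oxide to its end oxygen.

What do the structures themselves show? On the left, C9 carries O5 and O5 carries O1, with a formal positive charge on O5 and a formal negative charge on O1. C4 is joined to C9 and bears H4 and a furan ring. The other group on C9 is a second furan ring on a methylene link. On the right, the former H4 stands on O1: the H4-C4 bond is lost and the new H4-O1 bond forms, while C4-C9 rises to a double bond and C9-O5 drops to a single bond.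

How high should the barrier be? The forecaster reasoned that the furan ring on C4 would make H4 benzylic-like and weaken the H4-C4 bond. It reasoned that the new double bond would gain conjugation with that ring. The product was expected to be considerably more stable than the reactant, and that should lower the barrier below that of a plain alkyl carbonyl oxide. The forecaster guessed its figure for the barrier from this reasoning.

Where should the transition state lie along the path? The forecaster argued that a clearly exothermic step should push it toward the reactant side. It reasoned that the step would still need substantial bond reorganisation, and it concluded that the transition state would be central.

And the moving hydrogen? The forecaster pictured H4 roughly midway between C4 and O1. It expected H4-C4 to be stretched past its original length and H4-O1 to be still noticeably long. It guessed that H4-C4 would be a little longer than H4-O1.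

Now to the calculation: what follows is enthalpy at ωB97M-V/def2-TZVP on geometries from B3LYP-D3(BJ)/def2-SVP in the gas phase wherever nothing else is named, with each barrier counted from the minimum at the reactant end of the path. The path has a single stage. Across the whole step the calculation has a -19.1 kcal/mol reaction energy in enthalpy between the minima at the two ends of the path at ωB97M-V/def2-TZVP//B3LYP-D3(BJ)/def2-SVP in the gas phase. The step comes with an 11.7 kcal/mol barrier in enthalpy above the minimum at the reactant end of the path at ωB97M-V/def2-TZVP//B3LYP-D3(BJ)/def2-SVP in the gas phase. The blind forecast of 14.5 kcal/mol for the barrier in enthalpy above the minimum at the reactant end of the path at ωB97M-V/def2-TZVP//B3LYP-D3(BJ)/def2-SVP in the gas phase came out 2.8 kcal/mol too high.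

What of the hydrogen's position? The breaking bond runs from H4-C4 measuring 1.11 Å at the reactant end of the path to H4-C4 measuring 1.33 Å at the transition state. The forecast of 1.33 Å for H4-C4 came out exactly right, which counts as a hit. The new bond shows H4-O1 measuring 0.97 Å at the product end of the path, against H4-O1 measuring 1.38 Å at the transition state. The forecast of 1.27 Å for H4-O1 came out 0.11 Å too short.

How far have the bonds come? For this question, bond orders are Wiberg bond orders in the IAO basis and charges are IAO charges, at B3LYP-D3(BJ)/def2-SVP. The hydrogen's two bonds show a bond order of 0.36 for H4-O1 at the transition state and a bond order of 0.50 for H4-C4. The heavy-atom bonds show a bond order of 1.25 for C4-C9 and a bond order of 1.34 for C9-O5. The moving hydrogen appears as H4 with a charge of 0.19 e at the reactant end of the path, then H4 with a charge of 0.25 e at the transition state. The receiving oxygen appears as O1 with a charge of -0.46 e at the reactant end of the path, then O1 with a charge of -0.39 e at the transition state. H4-O1 has covered 40% of the way to its product bond order, and H4-C4 has covered 44% of the way to its product bond order. At the transition state, H4-C4 and H4-O1 are about equally far along. The two forming and breaking bonds have made 42% of their change in bond order on average at the transition state, with a synchronicity of 0.96 at the transition state. The blind forecast that the transition state would be central holds: the transition state is central.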